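Notes to myself, for rereading later.

`N/C=C(\O)N[CH:7]=[O:2].[H][H]>>N/C=C(\O)N[CH2:7][OH:2]` is the first reaction and `CO[C:8](=N)[O:10]C.C[C:1]#[N:6]>>[H]/N=[C:8](OC)\[N:6]=[C:1](\C)[O:10]C` is the second reaction.

Start with the first reaction. The organic partner is a short open chain. An amino group sits on one end of a carbon-carbon double bond, and the other end of that double bond bears a hydroxyl group and a nitrogen. That nitrogen carries a formyl group, and the formyl group is the site of change: C7 bears one hydrogen and is double-bonded to O2. The other partner is molecular hydrogen, its two atoms here called Ha and Hb.

Reading across the arrow, Ha-Hb breaks. C7-Hb forms. O2-Ha forms. C7-O2 drops to a single bond. Each hydrogen atom goes to a different end of the carbon-oxygen double bond: Hb to C7, Ha to O2. At the transition state the reacting atoms C7, O2, Ha and Hb form a ring of four atoms.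

Now the product side. The amino group, the carbon-carbon double bond and the original hydroxyl group come through as drawn. The formyl group has become a hydroxymethyl group on the nitrogen: C7 carries two hydrogens, that nitrogen and O2, and O2 carries Ha. The product therefore has two hydroxyl groups, one on the double bond and a new one on C7.

Each barrier is counted from the separated molecules; all stand at ωB97M-V/def2-TZVP on geometries from B3LYP-D3(BJ)/def2-SVP in the gas phase. Temperature 298.15 K; zero-point and thermal terms from a frequency calculation at B3LYP-D3(BJ)/def2-SVP. The barrier of the first reaction, kind by kind, in kcal/mol: 70.6 (electronic energy), 71.4 (with zero-point energy), 70.1 (enthalpy), 77.9 (free energy, harmonic, 1 atm), 76.0 (free energy, low modes after Grimme, 1 M).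

On to the second reaction. One partner has a central carbon, C8, double-bonded to a nitrogen that bears a hydrogen and singly bonded to two methoxy groups. O10 is the oxygen of one of those methoxy groups. The other partner is a methyl group on a cyano group, with C1 triple-bonded to N6.

Reading across the arrow again, C8-O10 breaks. C8-N6 forms. C1-O10 forms. C1-N6 drops to a double bond. The methoxy group of O10 travels from C8 to C1, and N6 takes its place on C8. At the transition state C8, O10, C1 and N6 form a ring of four atoms.

In the product a chain runs from the nitrogen with the hydrogen through C8 and N6 to C1. C8 keeps that nitrogen and its other methoxy group. C1 keeps its methyl group and now bears O10 as well. The triple bond of the cyano group is gone, and the product holds two carbon-nitrogen double bonds: one from C8 to the nitrogen with the hydrogen, one between C1 and N6.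

The barrier of the second reaction, kind by kind, in kcal/mol: 67.4 (electronic energy), 66.8 (with zero-point energy), 66.5 (enthalpy), 77.7 (free energy, harmonic, 1 atm), 76.3 (free energy, low modes after Grimme, 1 M). Moving the standard state from 1 atm to 1 M lowers both free-energy barriers by 1.9 kcal/mol at 298.15 K (RT ln 24.46): in each reaction two molecules become one saddle point. Apart from the standard state, the last step moves the first reaction's barrier by 0.0 and the second's by +0.5 kcal/mol: the low modes' treatment after Grimme.

Back to the two drawings, next to each other. Both reactions take one bond, break it and put its two ends across a multiple bond of the partner: the hydrogen-hydrogen bond across a carbon-oxygen double bond in the first reaction, a carbon-oxygen single bond across a carbon-nitrogen triple bond in the second reaction. Both have two bonds that form, one that breaks and a ring of four atoms at the transition state.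

The skeletons are another matter. The first reaction puts two hydrogen atoms onto its organic partner, and the chain of heavy atoms stays as drawn. The second reaction joins two heavy-atom skeletons through a new carbon-nitrogen bond and moves a methoxy group from one carbon to another. The groups standing aside differ too: amino, hydroxyl and a carbon-carbon double bond in the first reaction; methyl and methoxy in the second reaction. Hydrogen sits at both ends of the bond that breaks in the first drawing, and every changing bond in the second drawing runs between carbon, nitrogen and oxygen.

Set side by side, in the first reaction a hydrogen is among the atoms whose bonds form or break, in the second reaction none is; both start from two molecules and end as one; the two are paired because their electronic barriers lie within 5.0 kcal/mol, their heavy atoms within three, they share no molecule and are not of one class. The first reaction's barrier is the higher by 3.2 kcal/mol in electronic energy; in free energy (low modes after Grimme, 1 M) no more than 1.0 kcal/mol lies between the two. Zero-point energy gives +1.4, the step to enthalpy -1.0, the step to free energy -3.4 and the last step -0.5 kcal/mol to the first reaction's barrier less the second's: in sum -3.5 kcal/mol, from +3.2 kcal/mol in electronic energy to -0.3 kcal/mol in free energy (low modes after Grimme, 1 M); a plus raises the first reaction's barrier against the second's. Of the four steps the step to free energy moves the gap most; among pairs of this kind (a hydrogen at the changing bonds in one reaction alone; both from two molecules to one) chosen as this one is, computed alike, in which one step leads at all, it is that step in 42 of every 100; what the step to free energy gives, zero-point energy takes back in part. Going from enthalpy to free energy (harmonic, 1 atm) moves the second reaction's barrier by +11.2 and the first reaction's by +7.8 kcal/mol: the second reaction's step is the higher by 3.4 kcal/mol. The first reaction: translation +8.4, rotation +0.8, vibrations -1.4 kcal/mol: together the step of +7.8 kcal/mol from enthalpy to free energy (harmonic, 1 atm). Of the second reaction's step of +11.2 kcal/mol from enthalpy to free energy (harmonic, 1 atm), translation gives +10.7, rotation +4.8, the vibrations -4.3 kcal/mol. From the motion of whole molecules (translation and rotation) come 6.3 kcal/mol between the two steps, and 2.9 kcal/mol of that is taken back by the vibrations; the larger of the two differences comes from the motion of whole molecules in 82 of 100 pairs of this kind in which this step leads. In 67 of 100 pairs of this kind the zero-point step is the lower where a hydrogen is among the atoms whose bonds form or break; in this pair it is the other way round; here every pair of the kind is counted, whichever step leads, and only the two zero-point steps are compared.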